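Two benzene rings joined by a single bond form the core here, and a propyl chain leads from an ether oxygen on the outer ring to the nitrogen of a pyrrolidine ring, which carries a hydroxyl group on a stereocentre. Here is the molecule: `c1cc(-c2cc[c:6]([cH:5]c2)[C:2](=[O:3])[N:7]([CH3:1])[CH:4](C)C)ccc1OCCCN1C[C@@H](O)CC1`. The inner ring holds the amide at C6, para to the bond between the rings, with C5 as a ring neighbour. C2 bears O3 and N7, and N7 bears the methyl carbon C1 and the isopropyl group through C4. The step is a rotation around the bond from carbon to nitrogen of a tertiary amide. The ether tail and the pyrrolidine lie far from this bond, and I leave them aside for this note.

The drawing leaves the shape open, and I put some questions to it. Which group keeps O3 company at each end? Does C2-N7 stretch on the way over, and does N7 pucker? Does the ring on C2 stay still, or does it join in? What does the crossing cost in each direction? The neural network potential OrbMol v2 provided both energies and geometries.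

Begin with who faces the oxygen. The side of O3 is held by C4 in the first minimum and by C1 in the second minimum. Two torsions trace the path. The dihedral angle O3-C2-N7-C4 runs from about 5° in the first minimum to 64° at the saddle point and to about 145° in the second minimum. The torsion angle O3-C2-N7-C1 reads -66° at the saddle point, against about -155° in the first minimum and about 0° in the second minimum. At the transition state both groups on N7 lean toward O3, one on each face of the carbonyl plane.

Now take the bonds around the nitrogen. C2-N7 is 1.36 Å in the first minimum, 1.44 Å at the transition state and 1.37 Å in the second minimum. The sum of the three bond angles at N7 goes from 358° in the first minimum to about 340° at the saddle point and to 352° in the second minimum. The carbonyl and the link to the ring come next. C2-O3 reads 1.21 Å in the transition structure, against 1.22 Å in the first minimum and 1.22 Å in the second minimum. C2-C6 is 1.50 Å in the first minimum, 1.49 Å at the saddle point and 1.50 Å in the second minimum.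

Then look at the groups around the axis. The group joined through C4-N7 turns as well. A turn about C2-C6 comes with the motion. In the first minimum the twist about C2-C6 (zero when flat) is about 40°, at the saddle point about 0°, in the second minimum about 60°.

Last comes the cost. The measure is gas-phase electronic energy, from the starting form, unless noted. The crossing takes a barrier of 11.1 kcal/mol in electronic energy. The path began from a single starting conformer. The thermal count gives a barrier of 11.1 kcal/mol in free energy (298 K, one atmosphere, low modes treated after Grimme). OrbMol v2 was fitted to ωB97M-V in def2-TZVPD. Counted from the start, the final form is 3.5 kcal/mol higher in electronic energy. The free energy of the step at 298 K comes to 3.1 kcal/mol. The second minimum faces a barrier of 7.6 kcal/mol in electronic energy for the way back. Just one of the two ways over the top was computed.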